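The bonds to make and break are read off the reaction as drawn, `C[C:3](C)([S@@+:7](c1cccc([N+](=O)[O-])c1)[CH2-:4])[CH3:2]>>O=[N+]([O-])c1cccc([S:7][CH3:4])c1.C[C:3](C)=[CH2:2]`: H2-C4 forms, while H2-C2 and C3-S7 break. S7 carries three groups: the ylide carbon C4, the quaternary carbon C3 and a benzene ring with a nitro group. C3 bears two methyl groups and C2, and C2 holds H2, the hydrogen that moves. C4 bears the formal negative charge and S7 the formal positive charge. H2 ends on C4, so C4 becomes the methyl group of the sulfide `CSc1cccc([N+](=O)[O-])c1`, and C2-C3 rises to a double bond in the alkene `C=C(C)C`. As drawn, from left to right, this step is an alpha',beta elimination of a free sulfonium ylide over five centres, the ylide carbon taking the beta hydrogen, giving an alkene and a sulfide.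

How high is the saddle point between these structures? Does that height stay one number across kinds of energy, levels and media? Here the level is ωB97M-V/def2-TZVP//B3LYP-D3(BJ)/def2-SVP in the gas phase, energies are told in electronic energy and a barrier is measured from the reactant at its lowest located minimum, save where something else is named. Starting from the bare electronic energy, the calculation gives a 20.3 kcal/mol barrier at ωB97M-V/def2-TZVP//B3LYP-D3(BJ)/def2-SVP in the gas phase, in electronic energy, above the reactant at its lowest located minimum. Zero-point energy is the next term, with an 18.2 kcal/mol barrier at ωB97M-V/def2-TZVP//B3LYP-D3(BJ)/def2-SVP in the gas phase, in electronic energy with zero-point energy, above the reactant at its lowest located minimum. Enthalpy comes next, with a 17.9 kcal/mol barrier at ωB97M-V/def2-TZVP//B3LYP-D3(BJ)/def2-SVP in the gas phase, in enthalpy, above the reactant at its lowest located minimum. The activation quantity that enters the rate constant is the difference between saddle point and reactant in the thermodynamic potential at constant temperature and pressure. Passing to that quantity, the calculation arrives at an 18.0 kcal/mol barrier at ωB97M-V/def2-TZVP//B3LYP-D3(BJ)/def2-SVP in the gas phase, in free energy (harmonic, 1 atm), above the reactant at its lowest located minimum. The other standard state gives an 18.0 kcal/mol barrier at ωB97M-V/def2-TZVP//B3LYP-D3(BJ)/def2-SVP in the gas phase, in free energy (harmonic, 1 M), above the reactant at its lowest located minimum. Another treatment of the low modes gives an 18.3 kcal/mol barrier at ωB97M-V/def2-TZVP//B3LYP-D3(BJ)/def2-SVP in the gas phase, in free energy (low modes after Grimme, 1 atm), above the reactant at its lowest located minimum. The same treatment at the other standard state gives an 18.3 kcal/mol barrier at ωB97M-V/def2-TZVP//B3LYP-D3(BJ)/def2-SVP in the gas phase, in free energy (low modes after Grimme, 1 M), above the reactant at its lowest located minimum.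

The geometries now stay fixed while the level of theory changes. With the saddle point and the minima on both sides kept as optimised at B3LYP-D3(BJ)/def2-SVP, the barrier in electronic energy above the reactant at its lowest located minimum in the gas phase comes to 9.4 kcal/mol at B3LYP-D3(BJ)/def2-SVP, 10.3 kcal/mol at B3LYP/6-31G(d), 19.1 kcal/mol at M06-2X/def2-TZVP, 16.6 kcal/mol at ωB97X-D/6-311+G(d,p) and 20.3 kcal/mol at ωB97M-V/def2-TZVP. Taken one by one, going from B3LYP-D3(BJ)/def2-SVP to B3LYP/6-31G(d)//B3LYP-D3(BJ)/def2-SVP, in electronic energy in the gas phase, moves the barrier, counted from the reactant at its lowest located minimum, by 0.9 kcal/mol: the two values count as about the same. Next, going from B3LYP-D3(BJ)/def2-SVP to M06-2X/def2-TZVP//B3LYP-D3(BJ)/def2-SVP, in electronic energy in the gas phase, raises the barrier, counted from the reactant at its lowest located minimum, by 9.7 kcal/mol. Likewise, going from B3LYP-D3(BJ)/def2-SVP to ωB97X-D/6-311+G(d,p)//B3LYP-D3(BJ)/def2-SVP, in electronic energy in the gas phase, raises the barrier, counted from the reactant at its lowest located minimum, by 7.2 kcal/mol.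

The medium comes last. The barrier, counted from the reactant at its lowest located minimum, rises by 1.2 kcal/mol on the way from the gas phase into a conductor-like polarizable continuum model of acetonitrile, at B3LYP-D3(BJ)/def2-SVP, in electronic energy, and the barrier, counted from the reactant at its lowest located minimum, rises by 1.4 kcal/mol on the way from the gas phase into the SMD (solvation model based on density) continuum model of acetonitrile, at B3LYP-D3(BJ)/def2-SVP, in electronic energy. For the other solvent, the barrier, counted from the reactant at its lowest located minimum, moves by 0.6 kcal/mol on the way from the gas phase into a conductor-like polarizable continuum model of toluene, at B3LYP-D3(BJ)/def2-SVP, in electronic energy: the two values count as about the same, and the barrier, counted from the reactant at its lowest located minimum, moves by 0.4 kcal/mol on the way from the gas phase into the SMD (solvation model based on density) continuum model of toluene, at B3LYP-D3(BJ)/def2-SVP, in electronic energy: the two values count as about the same.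

The step shows a reaction energy of -42.2 kcal/mol at B3LYP-D3(BJ)/def2-SVP in the gas phase, in electronic energy, between the minima at the two ends of the path. It has a reaction energy of -37.1 kcal/mol at ωB97M-V/def2-TZVP//B3LYP-D3(BJ)/def2-SVP in the gas phase, in electronic energy, between the minima at the two ends of the path.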